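When people quote the barrier of this step, which number do they mean, given that one saddle point can carry several?

Let us start with the drawing: `N#CC[N:6]=[N+:3]=[N-:2].c1ccc(CC[C:9]#[CH:4])cc1>>N#CC[n:6]1[n:3][n:2][cH:4][c:9]1CCc1ccccc1`. In the azide, N6 carries a methylene group that bears the cyano group, and N2 is the open end of the chain N6, N3, N2. In the alkyne, C4 is the terminal carbon with its hydrogen, and C9 carries a chain that runs through two methylene groups to a phenyl ring. N6-C9 forms and N2-C4 forms. The product holds a five-membered ring.

As drawn, from left to right, this step is a 1,3-dipolar cycloaddition of an azide to an alkyne.

The forecaster reasoned that the cyano group should speed the step a little, and that the methylene group should weaken the effect. The forecaster judged the alkyne unactivated because the phenyl ring stands two carbons away. It expected the alkyl chain beside the substituted nitrogen to add a bit to the barrier. On the energy of reaction, the forecaster reasoned that two pi bonds would give way to two new sigma bonds, and it thought the new planar ring would add stabilisation.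

Now we fix our terms: here the level is ωB97M-V/def2-TZVP//B3LYP-D3(BJ)/def2-SVP in the gas phase, energies are told in electronic energy and a barrier is measured from the separated molecules, save where something else is named. The calculation gives a barrier of 16.4 kcal/mol in electronic energy above the separated molecules at ωB97M-V/def2-TZVP//B3LYP-D3(BJ)/def2-SVP in the gas phase. The blind forecast of 26.0 kcal/mol for the barrier in electronic energy above the separated molecules at ωB97M-V/def2-TZVP//B3LYP-D3(BJ)/def2-SVP in the gas phase lies 9.6 kcal/mol over the calculated value.

The other zero gives the same saddle point a barrier of 25.2 kcal/mol in electronic energy above the complex of the two partners at ωB97M-V/def2-TZVP//B3LYP-D3(BJ)/def2-SVP in the gas phase. One more number gives the distance between the two zeros. Counted from the complex of the two partners the barrier in electronic energy at B3LYP-D3(BJ)/def2-SVP in the gas phase is 10.5 kcal/mol higher than counted from the separated molecules. Keep basis-set superposition in mind: with a double-zeta basis, partners that sit close use each other's basis functions, so the complex and the saddle point both come out a few kcal/mol too low relative to the separated molecules.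

Next, keep the geometries and change the method of the energy. The barrier in electronic energy above the separated molecules in the gas phase, always with the saddle point and the minima on both sides as optimised at B3LYP-D3(BJ)/def2-SVP, comes to 9.4 kcal/mol at B3LYP-D3(BJ)/def2-SVP, 13.9 kcal/mol at B3LYP-D3(BJ)/def2-TZVP, 13.5 kcal/mol at ωB97X-D/def2-SVP, 18.0 kcal/mol at ωB97X-D/def2-TZVP and 16.4 kcal/mol at ωB97M-V/def2-TZVP. Swapping the basis set alone makes the first comparison: with B3LYP-D3(BJ)/def2-SVP as the reference, B3LYP-D3(BJ)/def2-TZVP//B3LYP-D3(BJ)/def2-SVP gives a barrier, counted from the separated molecules, that is 4.5 kcal/mol higher, in electronic energy in the gas phase. Swapping the functional alone makes the second: with B3LYP-D3(BJ)/def2-SVP as the reference, ωB97X-D/def2-SVP//B3LYP-D3(BJ)/def2-SVP gives a barrier, counted from the separated molecules, that is 4.1 kcal/mol higher, in electronic energy in the gas phase. Swapping both makes the third: with B3LYP-D3(BJ)/def2-SVP as the reference, ωB97X-D/def2-TZVP//B3LYP-D3(BJ)/def2-SVP gives a barrier, counted from the separated molecules, that is 8.6 kcal/mol higher, in electronic energy in the gas phase.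

Last comes the medium. For the first solvent, at B3LYP-D3(BJ)/def2-SVP, in electronic energy, a conductor-like polarizable continuum model of toluene in place of the gas phase raises the barrier, counted from the separated molecules, by 2.0 kcal/mol, and at B3LYP-D3(BJ)/def2-SVP, in electronic energy, the SMD (solvation model based on density) continuum model of toluene in place of the gas phase raises the barrier, counted from the separated molecules, by 1.1 kcal/mol. For the second solvent, at B3LYP-D3(BJ)/def2-SVP, in electronic energy, a conductor-like polarizable continuum model of acetonitrile in place of the gas phase raises the barrier, counted from the separated molecules, by 3.5 kcal/mol, and at B3LYP-D3(BJ)/def2-SVP, in electronic energy, the SMD (solvation model based on density) continuum model of acetonitrile in place of the gas phase raises the barrier, counted from the separated molecules, by 2.8 kcal/mol.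

Now for where the step leads. The path closes with a reaction energy that comes to -66.7 kcal/mol in electronic energy between the minima at the two ends of the path at ωB97M-V/def2-TZVP//B3LYP-D3(BJ)/def2-SVP in the gas phase. The same two minima also show a reaction energy that comes to -66.1 kcal/mol in electronic energy between the minima at the two ends of the path at B3LYP-D3(BJ)/def2-SVP in the gas phase. The two sides show a reaction energy that comes to -78.6 kcal/mol in electronic energy between the separate, relaxed molecules of the two sides at ωB97M-V/def2-TZVP//B3LYP-D3(BJ)/def2-SVP in the gas phase. The blind forecast of -62.0 kcal/mol for the reaction energy in electronic energy between the separate, relaxed molecules of the two sides at ωB97M-V/def2-TZVP//B3LYP-D3(BJ)/def2-SVP in the gas phase lies 16.6 kcal/mol over the calculated value.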